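`CO[C:9]1=[C:1](C2CCC2)[CH2:8][S:5](=O)(=O)[CH2:7]1>>CO[C:9]([C:1](C1CCC1)=[CH2:8])=[CH2:7].O=[S:5]=O`

`CO[C:9]1=[C:1](F)[CH2:8][S:5](=O)(=O)[CH2:7]1>>CO[C:9]([C:1](F)=[CH2:8])=[CH2:7].O=[S:5]=O`

The two reactions drawn here belong to one class: read from left to right, each is a cheletropic loss of sulfur dioxide from a 3-sulfolene to a diene.

In both the cyclobutyl member and the fluoro member the same ring frame reacts and the same bonds change. Each reactant is a five-membered ring of one sulfur and four carbons. The sulfur, S5, carries two oxygens and is bonded to the methylene carbons C7 and C8. C7 is joined to C9, C8 to C1, and a ring double bond links C9 and C1. A methoxy group stands on C9 in both members. Two bonds break, C8-S5 and C7-S5, and no bond forms between atoms that were apart. S5 leaves with its two oxygens as sulfur dioxide, a product of both reactions. The four ring carbons remain as an open chain: C8-C1 rises to a double bond, C9-C7 rises to a double bond, and C1-C9 drops to a single bond. The one group that is changed sits on C1: a cyclobutyl ring in the cyclobutyl member, a fluorine atom in the fluoro member. C1 keeps its three neighbours, and it stands directly next to C8, one of the two carbons that lose sulfur. The diene product carries this group on an inner carbon, beside C9 with its methoxy group.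

For either member a barrier is the height above the reactant at its lowest located minimum; one set of geometries, from B3LYP-D3(BJ)/def2-SVP, serves both levels; which barrier is the lower is said only for gaps over 1.0 kcal/mol; electronic energy and the gas phase hold for every barrier here.

At B3LYP/def2-SVP one finds a barrier of 19.5 kcal/mol for the cyclobutyl member and of 19.5 kcal/mol for the fluoro member; no gap shows to the tenth: too close to call.

At B3LYP-D3(BJ)/def2-SVP the barrier is 17.6 kcal/mol for the cyclobutyl member and 19.5 kcal/mol for the fluoro member; between the two lies a gap of 1.9 kcal/mol, the cyclobutyl member being the lower.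

Going from B3LYP/def2-SVP to B3LYP-D3(BJ)/def2-SVP, the barrier of the cyclobutyl member moves by -1.9 kcal/mol, that of the fluoro member by 0.0 kcal/mol; taken as the fluoro member's barrier less the cyclobutyl member's, the gap is 0.0 kcal/mol at B3LYP/def2-SVP and +1.9 kcal/mol at B3LYP-D3(BJ)/def2-SVP, a move of 1.9 kcal/mol.

Over 397 counted pairs, made of 293 reactions of this class, 0.7 kcal/mol is the median size of a barrier's move and 0.5 kcal/mol that of a gap's; eight of ten gaps move by 1.1 kcal/mol or less; of the 246 pairs whose gap is called at B3LYP/def2-SVP, the order is kept at B3LYP-D3(BJ)/def2-SVP by 192, turned round by none and too close to call for 54; this pair is among those counted.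

With a further pair of the class in view, the estimate of the gap at B3LYP-D3(BJ)/def2-SVP is the gap at B3LYP/def2-SVP, to within 1.1 kcal/mol in eight cases of ten; against a gap's 0.5 kcal/mol, a barrier's own median move is 0.7 kcal/mol: more, but not twice as much; how true either level is lies outside these numbers.

This pair's gap moves by 1.9 kcal/mol, beyond the 1.1 kcal/mol that eight of ten keep; the order of the two is too close to call at B3LYP/def2-SVP and called at B3LYP-D3(BJ)/def2-SVP, with the cyclobutyl member the lower.

How often such an estimate holds was counted on some computed cases of the class; for further cases it may hold less often.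

B3LYP-D3(BJ)/def2-SVP puts the barriers too low: on the same geometries ωB97M-V/def2-TZVP gives 32.4 kcal/mol for the fluoro member and 31.7 kcal/mol for the cyclobutyl member. By those values the two barriers are too close to rank.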